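How high is the barrier of the step `C[C:8]1=[C:5](Oc2ccccc2)[CH2:1]O[CH2:6]1>>C[c:8]1[c:5](Oc2ccccc2)[cH:1]o[cH:6]1.[H][H]`, and what does its transition state look like?

The forecaster had the structures and the bonds that change in front of it, and no number of the calculation. The reactant is a ring of five atoms, one of them the ring oxygen. C5 carries the phenoxy group and C8 the methyl group, and these two carbons share the drawn double bond. C1 bears H1 and C6 bears H6, and both of these carbons stand next to the ring oxygen. As drawn, H1-C1 and C6-H6 break and H1-H6 forms, which leaves `Cc1cocc1Oc1ccccc1` and `[H][H]`. The step drawn here, read from left to right, is a loss of dihydrogen from a five-membered ring (a 1,4-elimination across the ring).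

The forecaster reasoned that both carbon-hydrogen bonds would break at the same time while H1-H6 would form. It reasoned that the new pi system of the ring should help the step, but it judged that breaking two carbon-hydrogen bonds at once should be costly. The forecaster argued that the methyl and phenoxy groups should affect the barrier only weakly, since they would sit away from the reacting carbons. It expected the phenoxy oxygen to lower the barrier slightly. From these points the forecaster inferred a value for the barrier. The two reacting carbons were thought to be nearly equivalent, so the two breaking bonds should be almost equal. It expected both to be stretched but unbroken, and it expected H1-C1 next to the phenoxy-bearing carbon to be very slightly the longer. The forecaster concluded that the transition state should lie in the middle of the path, with the breaking of both bonds partway along.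

Energies come next, and energies are given in electronic energy with zero-point energy at ωB97M-V/def2-TZVP//B3LYP-D3(BJ)/def2-SVP in the gas phase, unless something else is named, and a barrier is counted from the reactant at its lowest located minimum. For the whole step the calculation has a 9.3 kcal/mol reaction energy in electronic energy with zero-point energy between the separate, relaxed molecules of the two sides at ωB97M-V/def2-TZVP//B3LYP-D3(BJ)/def2-SVP in the gas phase. The climb itself comes out as a 50.1 kcal/mol barrier in electronic energy with zero-point energy above the reactant at its lowest located minimum at ωB97M-V/def2-TZVP//B3LYP-D3(BJ)/def2-SVP in the gas phase. The blind forecast of 42.0 kcal/mol for the barrier in electronic energy with zero-point energy above the reactant at its lowest located minimum at ωB97M-V/def2-TZVP//B3LYP-D3(BJ)/def2-SVP in the gas phase was 8.1 kcal/mol too low.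

The optimised saddle point has a single imaginary frequency of 1577i cm-1. Of the stretching of the three forming and breaking bonds in the imaginary mode, H1-H6 makes up 53%. On the C1 side of the ring oxygen, the structures show H1-C1 at 1.11 Å at the reactant end of the path and H1-C1 at 1.52 Å at the transition state. The forecast of 1.46 Å for H1-C1 was 0.06 Å too short, which counts as a hit. On the C6 side, the computed path has C6-H6 at 1.11 Å at the reactant end of the path and C6-H6 at 1.51 Å at the transition state. The forecast of 1.44 Å for C6-H6 was 0.07 Å too short, which counts as a hit. The forming bond appears as H1-H6 at 1.06 Å and H1-H6 at 0.76 Å at the product end of the path.

Bond orders are Wiberg bond orders in the IAO basis and charges are IAO charges, at B3LYP-D3(BJ)/def2-SVP. The bonds to hydrogen show H1-H6 with a bond order of 0.42 at the transition state, H1-C1 with a bond order of 0.46 and C6-H6 with a bond order of 0.46. Within the ring stand C1-C5 with a bond order of 1.20, C8-C6 with a bond order of 1.22 and C5-C8 with a bond order of 1.52. On the first hydrogen, the calculation places H1 with a charge of 0.12 e at the reactant end of the path and H1 with a charge of -0.01 e at the transition state. At the other end of the ring, the matching values are H6 with a charge of 0.12 e at the reactant end of the path and H6 with a charge of -0.01 e at the transition state.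

How far has each bond come? H1-H6 has made 43% of its change in bond order. H1-C1 has made 51% of its change in bond order, and C6-H6 has made 50% of its change in bond order. At the transition state, H1-C1 and C6-H6 are about equally far along. The three forming and breaking bonds have made 48% of their change in bond order on average at the transition state. The blind forecast that the transition state would be central holds: the transition state is central.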